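What do the drawn structures say, taken alone? The reactant `Cc1c(N)[nH][nH]c1=O` is a ring of five atoms, labelled `C[c:6]1[c:1](N)[nH:5][nH][c:4]1=O`. C6 bears a methyl group, C1 bears an amino group, C4 bears the carbonyl oxygen, and N5 carries one hydrogen and sits between C1 and the second ring nitrogen. The products are `C[C:6]#[C:1]N` and `O=[C:4]1N[NH:5]1`. Two ring bonds must go: C4-C6 breaks and N5-C1 breaks. One new bond must come: N5-C4 forms, and with the second nitrogen this closes a ring of three atoms around the carbonyl carbon. C1 and C6 leave as the two carbons of a triple bond, still holding the amino and methyl groups. The reacting atoms N5, C4, C6 and C1 make up a ring of four atoms at the transition state.

What would one expect before any number is at hand? The forecaster reasoned that the reactant shares its electrons around the ring and that the products give this up. It reasoned that the small ring product should be costly and that nothing in the alkyne fragment could make up for it. The forecaster concluded that the transition state would lie late on the path and that the barrier would be very large. On timing, the forecaster thought C4-C6 would open the ring, since it judged the carbonyl carbon to be the electrophilic site. It expected N5 to release C1 only afterwards, while bonding to C4. The forecaster pictured a single transition state, but expected the path to run visibly in two stages.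

Each of these claims needs its own check. Two conventions must be fixed to begin with. For the energies, the level is B3LYP-D3(BJ)/def2-SVP in the gas phase and the energies are given in electronic energy, unless something else is named; a barrier is counted from the minimum at the reactant end of the path. For the bonds, the bond orders are of Wiberg's kind, in the IAO basis.

Where do the three bonds stand at the start of the stretch in which they change, and what has been paid by then? The calculation gives that at 1% of the stretch of the path in which the bonds change the electronic energy at B3LYP-D3(BJ)/def2-SVP in the gas phase is 37.3 kcal/mol above the minimum at the reactant end of the path, with N5-C4 at 2.19 Å (bond order 0.03), C4-C6 at 1.49 Å (1.00), N5-C1 at 1.45 Å (1.02).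

How high is the top? The calculation gives a barrier of 113.2 kcal/mol in electronic energy above the minimum at the reactant end of the path at B3LYP-D3(BJ)/def2-SVP in the gas phase. Does a second functional with a bigger basis tell another tale? On the same geometries it gives a barrier of 111.4 kcal/mol in electronic energy above the minimum at the reactant end of the path at ωB97M-V/def2-TZVP//B3LYP-D3(BJ)/def2-SVP in the gas phase. On the height, then: the blind forecast of 75.0 kcal/mol for the barrier in electronic energy above the minimum at the reactant end of the path at B3LYP-D3(BJ)/def2-SVP in the gas phase came out 38.2 kcal/mol too low.

Where on the path does that top lie? By the calculation, the transition state comes at 62% of the stretch of the path in which the bonds change. On the position: the blind forecast that the transition state would be late holds: judged by how far the bond changes have come, the transition state is late.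

Next to look at is the molecule just past the top, where the question is which of the two breaking bonds still holds. The calculation finds that at 76% of the stretch of the path in which the bonds change the electronic energy at B3LYP-D3(BJ)/def2-SVP in the gas phase is 110.8 kcal/mol above the minimum at the reactant end of the path, with N5-C4 at 1.47 Å (bond order 0.85), C4-C6 at 1.69 Å (0.64), N5-C1 at 2.59 Å (0.02).

Which of the two cuts comes sooner, then? The calculation places each bond's midpoint: N5-C1 reaches half of its change at 41% of the stretch of the path in which the bonds change, and C4-C6 reaches half of its change at 81% of that stretch. On the sequence: the blind forecast that C4-C6 would change before N5-C1 along the path does not hold: along the path C4-C6 lags behind N5-C1.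

What remains to ask is whether such a spread of midpoints splits the path into separate phases. On the shape of the path: the forecast that the path would run in two stages does not hold: along the path the bonds change in one stage.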